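Question: for the fragmentation `C=C[N:1]([NH:9][C:5](N)=[CH2:7])[CH3:4]>>C=C[N:1]=[CH2:4].[H]/[N:9]=[C:5](\N)[CH3:7]`, say from the structures which bonds change, and then follow the computed path from the reactant end to the product end.

The reactant `C=C[N:1]([CH3:4])[NH:9][C:5](=[CH2:7])N` has two nitrogen atoms joined directly, N1 and N9. N1 carries a vinyl group and the methyl carbon C4, on which H4 sits. N9 carries one hydrogen and is bonded to C5, and C5 in turn bears an amino group and the terminal methylene carbon C7. Counting round from H4 through C4, N1, N9, C5 and C7 gives six atoms, and these are the reacting atoms that make up the ring at the transition state. Reading the two sides of the equation, C7-H4 forms. H4-C4 breaks, and N9-N1 breaks as well. C4-N1 rises to a double bond, C5-N9 rises to a double bond, and C7-C5 drops to a single bond. The products are `C=CN=C` and `[H]/N=C(/C)N`.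

What would one expect from the structures alone? The forecaster reasoned that the bond between the two nitrogen atoms is weak, and that both fragments should end up with well stabilised carbon-nitrogen double bonds. It reasoned that C7 should take up a hydrogen readily, and that the lone pair on N1 should ease the departure of H4 from C4. The barrier was therefore expected to be clearly below that of an all-carbon analogue. For the hydrogen transfer, the forecaster argued that the nitrogen-nitrogen bond should weaken at the outset and feed electron density toward C4, so that H4 should leave C4 and only afterwards be captured by C7. The forecaster judged that an advanced cleavage and only partly formed double bonds should balance, so that the transition state would be central. With one saddle point and no intermediate, the path was expected to run in one stage.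

Now the calculation. Two conventions apply throughout: unless something else is named, an energy here is an electronic energy at B3LYP-D3(BJ)/def2-SVP in the gas phase, and a barrier is counted from the minimum at the reactant end of the path, and the bond orders are of Wiberg's kind, in the IAO basis.

The place to look is the top of the profile, where the position of H4 between its two carbon atoms and the separation of the two nitrogen atoms can be read side by side: 58% into the stretch of the path in which the bonds change, the electronic energy at B3LYP-D3(BJ)/def2-SVP in the gas phase stands at 41.0 kcal/mol above the minimum at the reactant end of the path; C7-H4 is 1.71 Å long (bond order 0.21), H4-C4 is 1.19 Å long (0.71), N9-N1 is 2.10 Å long (0.40). That point is the saddle itself, for the transition state lies at 58% of the stretch of the path in which the bonds change. On the question of its position, the blind forecast that the transition state would be central does not hold: judged by how far the bond changes have come, the transition state is early.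

The height of the climb comes out as a barrier in electronic energy above the minimum at the reactant end of the path at B3LYP-D3(BJ)/def2-SVP in the gas phase that comes to 41.0 kcal/mol. A single-point energy on the same geometries yields a barrier in electronic energy above the minimum at the reactant end of the path at ωB97M-V/def2-TZVP//B3LYP-D3(BJ)/def2-SVP in the gas phase that comes to 47.4 kcal/mol. The blind forecast of 33.0 kcal/mol for the barrier in electronic energy above the minimum at the reactant end of the path at B3LYP-D3(BJ)/def2-SVP in the gas phase was 8.0 kcal/mol too low.

Do the bonds change one after the other? In the calculation, along the path N9-N1 changes before C7-H4, and along the path H4-C4 lags behind N9-N1. As for the two bonds to the migrating hydrogen, the blind forecast that H4-C4 would change before C7-H4 along the path stays open: the calculation does not settle it.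

What remains is the end of the stretch, where the thing to inspect is whether H4 has settled on C7 and how the two fragments stand apart: 99% into the stretch of the path in which the bonds change, the electronic energy at B3LYP-D3(BJ)/def2-SVP in the gas phase stands at 7.8 kcal/mol above the minimum at the reactant end of the path; C7-H4 is 1.11 Å long (bond order 0.89), H4-C4 is 1.93 Å long (0.05), N9-N1 is 2.34 Å long (0.05). Concerning the shape of the profile as a whole, the blind forecast that the path would run in one stage holds: the path has a single stage.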